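What strikes the forecaster first in `c1(Cl)c([nH]c([nH]c1C[N:3](CCC[CH2:7][Br:1])C(CO)CO)=O)=O>>OCC(CO)[N+:3]1(CCC[CH2:7]1)Cc1c(Cl)c(=O)[nH]c(=O)[nH]1.[Br-:1]`? The forecaster reasoned that a neutral molecule would part into a cation and an anion, and it judged such a charge-creating step to be unfavourable in the gas phase.

The drawing shows a cyclisation in which an amine drives out bromide from its own chain. N3 bears a four-carbon chain that ends at C7, and C7 carries Br1. The product holds a five-membered ring whose nitrogen has a formal positive charge, and bromide stands apart as an anion. Between the two sides N3-C7 forms and C7-Br1 breaks.

How high should the barrier be? The forecaster expected the ring closure to be helped, since only a few chain rotors would freeze. The two hydroxyl groups might reach the departing bromide, and the acidic ring hydrogens could help too. The forecaster reasoned that the heteroaryl methyl group would make the nitrogen less nucleophilic. The reactant might also be stabilised by its own internal contacts; the forecaster thought these would be partly given up. The forecaster concluded with one figure for the barrier.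

And the geometry? The forecaster pictured the carbon-bromine bond well stretched at the saddle point. It reasoned that the forming N3-C7 bond would be fairly advanced because only close approach of the nitrogen would give enough electrostatic attraction to the departing bromide.

A neural network potential named OrbMol v2 gave both energies and geometries. Values are gas-phase free energy (low modes after Grimme, at 298 K and 1 atm), counted from the starting minimum.

How high is the climb, then? The calculation gives a 30.2 kcal/mol barrier. The blind forecast of 22.5 kcal/mol for the barrier was 7.7 kcal/mol too low. The path was traced from a single initial conformer.

What separates the two sides of the step? They differ by a reaction energy that comes to -0.9 kcal/mol between the path's two minima, the products staying together as an ion pair.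

Wiberg bond orders were taken from GFN2-xTB. How far have the two bonds changed at the transition state? The structure there carries N3-C7 with a bond order of 0.38 in the transition structure alongside C7-Br1 with a bond order of 0.50.

Now take the bond that is lost. The computed structures have a C7-Br1 length of 1.95 Å in the path's first minimum and C7-Br1 measuring 2.57 Å in the transition state. The guess of 2.60 Å for C7-Br1 proved 0.03 Å too long.

What remains to be known is the new bond. The optimised structures set N3-C7 measuring 1.52 Å at the path's end beside N3-C7 of length 1.97 Å at the saddle. The forecast of 2.02 Å for N3-C7 proved 0.05 Å too long. The potential was trained to match ωB97M-V in def2-TZVPD.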